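`C1CC1[C:7]#[N+:9][O-:6].C1COC([C:8]#[N:3])O1`

What does exchanging the cyclopropyl group for a trifluoromethyl group do to the ring-forming step with the nitrile `N#CC1OCCO1`, in its barrier and at its transition state?

The single change is the group on C7: cyclopropyl in `C1CC1[C:7]#[N+:9][O-:6]`, trifluoromethyl in `FC(F)(F)[C:7]#[N+:9][O-:6]`. Everything else, the nitrile partner included, is identical. The two reactions are drawn as `C1CC1[C:7]#[N+:9][O-:6].C1COC([C:8]#[N:3])O1>>C1COC([c:8]2[o:6][n:9][c:7](C3CC3)[n:3]2)O1` and `FC(F)(F)[C:7]#[N+:9][O-:6].C1COC([C:8]#[N:3])O1>>FC(F)(F)[c:7]1[n:9][o:6][c:8](C2OCCO2)[n:3]1`. Two bonds form, C7-N3 and O6-C8, and the five-membered ring C7, N9, O6, C8, N3 closes. C7-N9 and N3-C8 are drawn triple on the left and stand inside that ring on the right. C7 gains one of the new bonds, so the varied group sits directly on a reacting atom. O6, the atom of the other new bond, stands at the opposite end of the C7-N9-O6 unit.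

How high is the barrier in each member? Do the two new bonds respond to the group alike? How evenly do they form in each member?

Begin with the barrier. Unless something else is named, an energy here is an electronic energy at ωB97M-V/def2-TZVP on geometries from B3LYP-D3(BJ)/def2-SVP in the gas phase and a barrier is counted from the separated molecules. In the calculation, from the cyclopropyl member to the trifluoromethyl member the barrier in electronic energy above the separated molecules at ωB97M-V/def2-TZVP//B3LYP-D3(BJ)/def2-SVP in the gas phase goes up by 2.4 kcal/mol, from 10.4 kcal/mol to 12.8 kcal/mol.

Now the transition states, where in each member the reacting atoms form a ring of five atoms. The bond to ask about is the one on the carbon that carries the group, C7-N3. C7-N3 at the transition state of the cyclopropyl member, 2.10 Å, is longer than that bond at the transition state of the trifluoromethyl member, 2.00 Å. The other new bond, O6-C8, stands at the opposite end of the forming ring. O6-C8 at the transition state of the trifluoromethyl member, 2.33 Å, is longer than that bond at the transition state of the cyclopropyl member, 2.10 Å.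

How far have the two bonds come at that point? By bond order is meant the Wiberg bond order in the IAO basis, at B3LYP-D3(BJ)/def2-SVP. On this measure, the mean share of their change in bond order that the two forming bonds have made at the transition state of the cyclopropyl member, 23%, and that at the transition state of the trifluoromethyl member, 21%, are about the same. Placed on the path, the transition state is early in both members.

And how evenly do the two bonds change? The synchronicity at the transition state of the cyclopropyl member, 0.97, is larger than that at the transition state of the trifluoromethyl member, 0.76. Bond by bond, at the transition state of the cyclopropyl member, C7-N3 and O6-C8 are about equally far along.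

Where does the step end? On the product side, the reaction energy in electronic energy between the separate, relaxed molecules of the two sides at ωB97M-V/def2-TZVP//B3LYP-D3(BJ)/def2-SVP in the gas phase for the trifluoromethyl member, -65.2 kcal/mol, is lower than that for the cyclopropyl member, -63.4 kcal/mol.

Does the C7-N3 distance at the transition state go along with the barrier? In this pair the lower barrier in electronic energy above the separated molecules at ωB97M-V/def2-TZVP//B3LYP-D3(BJ)/def2-SVP in the gas phase goes with the longer C7-N3 distance at the transition state.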